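`[CH:1]#[N+:2][CH2-:5].COC[C:4]#[CH:7]>>COC[C:4]1=[CH:7][CH:1]=[N:2][CH2:5]1`

`C[C:1]#[N+:2][CH2-:5].COC[C:4]#[CH:7]>>COC[C:4]1=[CH:7][C:1](C)=[N:2][CH2:5]1`

As drawn, from left to right, either reaction is a 1,3-dipolar cycloaddition of a nitrile ylide to an alkyne.

Same in both the hydrogen member and the methyl member: the alkyne partner, a terminal alkyne with a hydrogen on C7 and a methoxymethyl group on C4. Same again: the ylide's chain, C1 bound to N2 and N2 bound to C5, with a formal positive charge on N2 and a formal negative charge on the methylene end, C5. Two bonds form, C1-C7 and C5-C4, and no bond breaks as drawn. C7-C4, triple in the alkyne, is drawn double in the product, as is C1-N2, triple in the ylide. One group differs, and it sits directly on C1, an atom that gains a bond: the hydrogen member has a hydrogen there, the methyl member a methyl group. Each product is a five-membered ring with one nitrogen, one carbon-nitrogen double bond and one carbon-carbon double bond. Both products carry the methoxymethyl group on C4, and the methyl member's product also has its methyl group on C1.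

Electronic energy and the gas phase apply to every barrier here; gaps of 1.0 kcal/mol or less are left uncalled; each structure is the one optimised at B3LYP-D3(BJ)/def2-SVP, whatever the level of its energy; both members' barriers are counted from the separated molecules.

At M06-2X/def2-TZVP the calculation gives 8.1 kcal/mol for the hydrogen member and 6.8 kcal/mol for the methyl member; the methyl member's is the lower by 1.3 kcal/mol.

The barriers at ωB97M-V/def2-TZVP are 7.8 kcal/mol for the hydrogen member and 6.6 kcal/mol for the methyl member; the gap is 1.2 kcal/mol, and the lower barrier is the methyl member's.

From M06-2X/def2-TZVP to ωB97M-V/def2-TZVP the hydrogen member's barrier moves by -0.3 kcal/mol and the methyl member's by -0.2 kcal/mol; the gap between the two, counted as the methyl member's barrier less the hydrogen member's, changes from -1.3 kcal/mol to -1.2 kcal/mol, by 0.1 kcal/mol.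

For the 327 pairs counted in this class, which 302 reactions make up, the median size of a barrier's move is 0.4 kcal/mol, that of a gap's move 0.2 kcal/mol; 0.3 kcal/mol or less is the move of eight gaps in ten; of the 203 pairs with a called gap at M06-2X/def2-TZVP the order is the same at ωB97M-V/def2-TZVP for 195, the other way round for none and too close to call for 8; the class's count takes in this pair too.

When a further pair of the class is taken up, carry the gap over from M06-2X/def2-TZVP to ωB97M-V/def2-TZVP unchanged and allow 0.3 kcal/mol, which covers eight cases of ten; against a gap's 0.2 kcal/mol, a barrier's own median move is 0.4 kcal/mol: twice as much or more; these numbers leave aside how near either level comes to the truth.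

This pair's gap moves by 0.1 kcal/mol, within the allowance of 0.3 kcal/mol; the order of the two holds, with the methyl member the lower at M06-2X/def2-TZVP as at ωB97M-V/def2-TZVP.

How often such an estimate holds was counted on some computed cases of the class; for further cases it may hold less often.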